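`Oc1ccc[cH:8][c:6]1[NH:5][C:1]([CH2:3][c:7]1cc(-c2ccccc2)on1)=[O:4]`

The benzene ring with its hydroxyl, the isoxazole ring with its phenyl group and the methylene C3 all stay the same on both sides of the step you asked about. Your one-line question was what it costs to swing this amide around. Here is the molecule: `Oc1ccc[cH:8][c:6]1[NH:5][C:1]([CH2:3][c:7]1cc(-c2ccccc2)on1)=[O:4]`

The moving part is C1-N5, the link between the carbonyl carbon and the nitrogen that carries the phenol ring. No bond forms or breaks: this is a turn about the carbon-nitrogen bond in an N-aryl amide. Every figure further down comes from one calculation. Both energies and geometries come from a neural network potential, OrbMol v2.

A forecaster was given the drawing and the motion alone. The forecaster took C1-N5 for a bond stiffened by the nitrogen lone pair feeding into the carbonyl, and reasoned that rotation would break this overlap, leaving the nitrogen pyramidal at the saddle point with its lone pair lying in the carbonyl plane. The end form, with H5 beside O4, appeared to push the aryl group toward the methylene C3, and the forecaster placed that form above the start by several units of energy. The aryl group seemed to trim the cost compared with an ordinary secondary amide, as it competed for the lone pair in the minimum and helped the twisted form. The ortho hydroxyl seemed to pull the other way, its hydrogen reaching O4 in the starting form and losing that contact at the saddle, though a contact with the nitrogen lone pair might win part of it back. The isoxazolylmethyl group looked too remote to matter beyond minor contacts. Adding these up, the forecaster settled on a figure for the barrier and on C1-N5 stretching almost to a single bond.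

Now turn to the calculation, and take the energy first. Gas-phase electronic energy is meant, counted from the first minimum. From there the turn has to climb a 13.7 kcal/mol barrier. The path started from one starting conformer. Hold that figure beside the forecast. The forecast of 17.5 kcal/mol for the barrier turned out 3.8 kcal/mol too high. Keep one limit in mind as well. Only one of the two paths over the top was followed. How do the two ends compare? The end minus the start comes to 0.6 kcal/mol, and the two count as level. At this level of theory, that gap is smaller than the several units the forecaster expected. One word on where these energies come from. The potential approximates ωB97M-V/def2-TZVPD.

Which atom faces O4 at each end? In the starting form C6 stands on the side of O4, and in the final form H5 does. Two torsions track the passage between those forms. At the top of the barrier the torsion angle O4-C1-N5-H5 comes to 53°; it is about 175° in the starting form and about 0° in the final form. The dihedral angle O4-C1-N5-C6 goes from about 0° in the starting form to -70° at the top of the barrier and to about -165° in the final form. Sketch those angles on paper and you get this picture. At the top of the barrier C6 and H5 straddle the carbonyl plane and lean toward O4.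

What happens to the axis itself? C1-N5 is 1.36 Å in the starting form, 1.45 Å at the top of the barrier and 1.37 Å in the final form. Check that against the forecast. The guess for the axis at the saddle point, 1.44 Å, came out 0.01 Å too short. What does N5 do meanwhile? In the starting form the angle sum at N5 is 360°, at the top of the barrier about 335°, in the final form 358°. And the carbonyl group on the other side of the axis? At the top of the barrier C1-O4 stands at 1.20 Å; it is 1.21 Å in the starting form and 1.21 Å in the final form. Does the rest of the molecule sit still? The group joined through C1-C3 turns as well: the dihedral angle O4-C1-C3-C7 passes from about -60° through 16° at the top of the barrier to about 45°. A turn about N5-C6 comes with the motion: the twist about N5-C6 (zero when flat) is about 65° in the starting form, about 35° at the top of the barrier and about 55° in the final form.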